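Finding the bonds to be made and broken starts from the labelled atoms of the reaction as drawn: `CC(=O)[N-:1][N+:3](C)=[CH2:9].C/[CH:2]=[CH:5]/C=O>>CC(=O)[N:1]1[N:3](C)[CH2:9][C@H:2](C)[C@H:5]1C=O`. The step drawn here, read from left to right, is a 1,3-dipolar cycloaddition of an azomethine imine to an alkene. Two bonds form, C9-C2 and N1-C5, and each joins an end of one molecule to an end of the other. C9-N3 drops to a single bond, and C2-C5 drops to a single bond. The azomethine imine `[CH2:9]=[N+:3](C)[N-:1]C(C)=O` is a chain of three atoms: N1 carries the negative formal charge and an acetyl group, the middle atom N3 carries the positive formal charge and a methyl group, and C9 is a methylene carbon. In the alkene `C/[CH:2]=[CH:5]/C=O`, C2 bears a methyl group and C5 a formyl group, and these two groups stand trans across the double bond. The product `CC(=O)[N:1]1[C@H:5](C=O)[C@@H:2](C)[CH2:9][N:3]1C` is a neutral five-membered ring of N1, N3, C9, C2 and C5. In it, C5 holds both N1 and the formyl group, C2 holds both C9 and the methyl group, and each of these two carbons is a stereocentre as drawn. The barriers told here are electronic energies, all at B3LYP-D3(BJ)/def2-SVP; every barrier is taken from the separated molecules; the geometries are those optimised in the gas phase, and a solvent model enters by single-point energies on them. The path computed for this step runs through the exo saddle point. This step has a barrier of 3.9 kcal/mol in the gas phase and one of 6.6 kcal/mol in a conductor-like polarizable continuum model of acetonitrile: the change of medium shifts the barrier by +2.7 kcal/mol. With 221 steps of this class counted, the median shift of the barrier is +3.0 kcal/mol; eight of ten lie between +1.4 kcal/mol and +5.1 kcal/mol; this step belongs to those counted and lies within that span. When a further step of the class is taken up, the barrier in the gas phase plus 3.0 kcal/mol serves as the estimate of the one in the conductor-like model of acetonitrile, the margin being 2.1 kcal/mol, the span's greatest distance from the median; the margin tells how well the one medium's barrier can stand in for the other's, nothing on the continuum model's accuracy; more than half of the median shift is margin here (2.1 kcal/mol of 3.0 kcal/mol): the direction carries to a further step, the size much less so. Taking this step as the case, 3.9 kcal/mol plus 3.0 kcal/mol is 6.9 kcal/mol; in the conductor-like model of acetonitrile the calculation finds 6.6 kcal/mol, and that leaves 0.3 kcal/mol, inside the margin; without the 3.0 kcal/mol of the rule the gap is 2.7 kcal/mol. With the geometries unchanged, a better level, ωB97M-V/def2-TZVP, gives this step a gas-phase barrier of 11.2 kcal/mol.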